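`COC(=O)[N:5]=[N+:9]=[N-:4].CCCC[C:3]#[CH:1]`

Two new bonds, N5-C3 and N4-C1, have to be made, and none has to be broken outright: `COC(=O)[N:5]=[N+:9]=[N-:4].CCCC[C:3]#[CH:1]>>CCCC[c:3]1[n:5](C(=O)OC)[n:9][n:4][cH:1]1`. The step drawn here, read from left to right, is a 1,3-dipolar cycloaddition of an azide to an alkyne. The azide, `COC(=O)[N:5]=[N+:9]=[N-:4]`, has a chain of three nitrogens. N5 carries the carbonyl carbon of a methyl ester group, N9 in the middle has the formal plus charge, and N4 at the end has the formal minus charge. The alkyne, `[CH:1]#[C:3]CCCC`, has its triple bond at the end of the molecule: C1 carries a hydrogen, and C3 carries a straight butyl chain. N5-N9 and N9-N4 are drawn double in the azide, and C3-C1 is drawn triple in the alkyne; each of these is a ring bond in the product, `CCCC[c:3]1[cH:1][n:4][n:9][n:5]1C(=O)OC`. In that product the ester group on N5 and the butyl chain on C3 stand on neighbouring ring atoms, and the hydrogen on C1 stands on the ring atom next to N4. The structures are the gas-phase ones throughout, and a solvent model is laid on them in single-point calculations; every barrier is taken from the separated molecules; barriers are told in electronic energy, at B3LYP-D3(BJ)/def2-SVP. For this step the calculation gives a barrier of 13.4 kcal/mol in the gas phase and of 14.7 kcal/mol in a conductor-like polarizable continuum model of toluene, and the shift is +1.3 kcal/mol. Taking the 486 counted steps of the class together, the barrier shifts by a median of +1.1 kcal/mol, in eight of ten steps by +0.6 kcal/mol to +1.7 kcal/mol; this step belongs to those counted and lies within that span. As for a further step of this class, the class's rule gives that step's barrier in the conductor-like model of toluene as the one in the gas phase plus 1.1 kcal/mol, the margin being 0.6 kcal/mol, the farthest that the span runs from its median; the margin is on the shift alone, not on how true the continuum model is; more than half of the median shift is margin here (0.6 kcal/mol of 1.1 kcal/mol): the direction carries to a further step, the size much less so. This step's barrier by the rule is 13.4 kcal/mol plus 1.1 kcal/mol, which is 14.5 kcal/mol; computed in the conductor-like model of toluene, the barrier is 14.7 kcal/mol, and that leaves 0.2 kcal/mol, inside the margin; had nothing been added, 1.3 kcal/mol would lie between the two.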